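Start with what sits on the reacting atoms. The ketene `O=[C:8]=[CH:4]F` carries a fluorine and a hydrogen on its terminal carbon, C4, and its central carbon, C8, bears the doubly bonded oxygen. The aldehyde `C[CH:3]=[O:5]` has a methyl group and a hydrogen on its carbonyl carbon, C3, and O5 is the carbonyl oxygen. The labelled reaction is `O=[C:8]=[CH:4]F.C[CH:3]=[O:5]>>C[C@H:3]1[C@@H:4](F)[C:8](=O)[O:5]1`.

C4-C3 forms and C8-O5 forms. C4-C8 drops to a single bond, and C3-O5 drops to a single bond. Each new bond ties one molecule to the other: C4-C3 joins the carbon bearing fluorine to the carbon bearing methyl, and C8-O5 joins the central ketene carbon to the aldehyde oxygen. The oxygen already on C8 stays put as the lactone carbonyl. The product is a four-membered lactone ring.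

C3 and C4 each end up with four different groups, and each becomes a stereocentre. That is where the fork lies. Both paths make the same bonds from the same two molecules, and they go by the names of their products: the cis lactone path ends at `C[C@@H]1OC(=O)[C@@H]1F`, and the trans lactone path ends at `C[C@H]1OC(=O)[C@@H]1F`. The question to put to the two paths is how high each barrier stands.

Before any numbers, a blind forecast is worth hearing. The forecaster pictured a crossed approach of the two molecules, led by O5 moving onto C8. The forecaster reasoned that this approach would keep the fluorine and the methyl out of each other's way on the route to the cis lactone. The forecaster reasoned that the route to the trans lactone would push the fluorine nearer the methyl and the aldehyde hydrogen as the ring shut. The forecaster thought that the cis route would also draw a small benefit from attraction between the fluorine and positive character building at C3. The forecaster expected that the cis lactone path would have the lower barrier. The forecaster guessed a size for the gap between the two as well.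

Unless something else is named, an energy here is an electronic energy at ωB97M-V/def2-TZVP on geometries from B3LYP-D3(BJ)/def2-SVP in the gas phase, and a barrier is counted from the separated molecules. The blind forecast that the cis lactone path would have the lower barrier does not hold: the barrier in electronic energy above the separated molecules at ωB97M-V/def2-TZVP//B3LYP-D3(BJ)/def2-SVP in the gas phase on the trans lactone path, 11.7 kcal/mol, is lower than that on the cis lactone path, 12.8 kcal/mol. Now the gap itself. The blind forecast of 1.5 kcal/mol for the gap by which the cis lactone path would lie below the other, both barriers taken in electronic energy above the separated molecules at ωB97M-V/def2-TZVP//B3LYP-D3(BJ)/def2-SVP in the gas phase, came out 2.6 kcal/mol too large.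

Set side by side, the barrier in electronic energy above the separated molecules at ωB97M-V/def2-TZVP//B3LYP-D3(BJ)/def2-SVP in the gas phase of the trans lactone path lies 1.1 kcal/mol below that of the cis lactone path. The trans lactone path is favoured over the cis lactone path, of the paths computed. The geometry calculation supplies a second pair of barriers: the barrier in electronic energy above the separated molecules at B3LYP-D3(BJ)/def2-SVP in the gas phase on the trans lactone path, 7.6 kcal/mol, is lower than that on the cis lactone path, 9.1 kcal/mol. The two lactones themselves come next: the reaction energy in electronic energy between the separate, relaxed molecules of the two sides at ωB97M-V/def2-TZVP//B3LYP-D3(BJ)/def2-SVP in the gas phase on the cis lactone path, -45.3 kcal/mol, and that on the trans lactone path, -45.0 kcal/mol, are about the same.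

Now the transition states. Bond orders are Wiberg bond orders in the IAO basis and charges are IAO charges, at B3LYP-D3(BJ)/def2-SVP. The transition state is early in both paths. The two paths are about the same in the share of its change in bond order that C4-C3 has made, the charge on C4, the charge on C8 and the charge on C3, all at the transition state.

Two things remain to compare, the new bond to O5 and the charge on that oxygen. C8-O5 has made 35% of its change in bond order at the transition state of the cis lactone path, and C8-O5 has made 40% of its change in bond order at the transition state of the trans lactone path. The charge on O5 at the transition state of the trans lactone path, -0.34 e, is more positive than that at the transition state of the cis lactone path, -0.39 e.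

Does the charge on O5 at the transition state go along with the barrier here?

In this pair the lower barrier in electronic energy above the separated molecules at ωB97M-V/def2-TZVP//B3LYP-D3(BJ)/def2-SVP in the gas phase goes with the less negative charge on O5 at the transition state.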